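Bonds to make in `Cl[C:3]#[N+:5][O-:2].CO[C@H](C)[CH:4]=[O:1]>>CO[C@H](C)[C@H:4]1[O:2][N:5]=[C:3](Cl)[O:1]1`: C3-O1 and O2-C4, two new single bonds. Two multiple bonds change as well: C3-N5, drawn triple on the left and double on the right, and O1-C4, which drops to a single bond. As drawn, from left to right, this step is a 1,3-dipolar cycloaddition of a nitrile oxide to a carbonyl group.

Now the molecules, one at a time. The nitrile oxide `[O-:2][N+:5]#[C:3]Cl` is a short chain of four atoms: chlorine, C3, N5, O2. C3 carries the chlorine and the triple bond to N5. N5 has a formal plus charge, and O2, the end of the chain, a formal minus charge. The aldehyde `CO[C@H](C)[CH:4]=[O:1]` has C4 as its carbonyl carbon and O1 as its carbonyl oxygen. C4 carries one hydrogen, and its remaining bond goes to a stereocentre bearing a methoxy group, a methyl group and a hydrogen. None of the bonds at that stereocentre is on my list of changes, but note that it sits directly on C4.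

Pairing up the ends: the carbon end of the nitrile oxide goes to the carbonyl oxygen, and the oxygen end goes to the carbonyl carbon. So C3 bonds to O1, and O2 bonds to C4.

What is new in `CO[C@H](C)[C@H:4]1[O:2][N:5]=[C:3](Cl)[O:1]1` is a five-membered ring running C4, O2, N5, C3, O1, with two oxygens and one nitrogen in it. C3 now bears the chlorine, O1 and a double bond to N5. C4 bears O1, O2, its hydrogen and the side chain, and is drawn as a new stereocentre. The formal charges on N5 and O2 are gone.

The geometries come from B3LYP-D3(BJ)/def2-SVP; the barriers, electronic energies in the gas phase, count from the separated molecules. From B3LYP-D3(BJ)/def2-SVP to ωB97M-V/def2-TZVP this step's barrier goes from 6.1 kcal/mol to 8.4 kcal/mol: by +2.3 kcal/mol. That move has a median of +2.0 kcal/mol in its class (42 steps computed alike) and runs from +1.5 kcal/mol to +2.7 kcal/mol in eight of ten: this step lies inside that span. In eight of ten or more of these steps the class's median, added to the barrier at B3LYP-D3(BJ)/def2-SVP, gave the barrier at ωB97M-V/def2-TZVP to within 0.7 kcal/mol: on a next step of the class computed alike allow for that much. This step's own sum, 8.1 kcal/mol, misses its barrier at ωB97M-V/def2-TZVP by 0.3 kcal/mol: within the allowance; taken as it is, the barrier at B3LYP-D3(BJ)/def2-SVP misses that at ωB97M-V/def2-TZVP by 2.3 kcal/mol; this step is one of the 42 steps counted.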